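Start with the groups on the reacting atoms of `C[c:10]1[n:6][n:8][cH:5][n:3][n:7]1.C[CH:11]=[CH2:9]>>C[C@:10]12[N:6]=[N:8][C@H:5]([N:3]=[N:7]1)[CH2:9][C@@H:11]2C`. C10 carries a methyl group and C5 carries a hydrogen, and both sit in a six-membered ring with four nitrogens. On the other partner, C11 carries a methyl group and C9 is a methylene end.

The step drawn here, read from left to right, is a Diels-Alder reaction of an azine with an alkene.

As drawn, two bonds form, C10-C11 and C5-C9. C11-C9 drops to a single bond. N7-N3 rises to a double bond, and so does N6-N8. The new bond C10-C11 joins the two methyl-bearing carbons.

The forecaster reasoned that six electrons would move in one cycle, and that no intermediate would form. The forecaster thought the four ring nitrogens would let the ring's low empty orbital reach the alkene's filled orbital well. The methyl group on the alkene was thought to raise that filled orbital only a little. The methyl group on C10 should also lower reactivity a little. The two methyl groups would come close at C10-C11, and that should cost some energy. For the reaction energy, the forecaster argued that trading two pi bonds for two sigma bonds would pay strongly. It reasoned that giving up the ring's stabilisation and building the bicyclic frame would take back a good part of that, but that the step would stay clearly downhill.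

Now for the barrier. Energies are given in electronic energy at ωB97M-V/def2-TZVP//B3LYP-D3(BJ)/def2-SVP in the gas phase, unless something else is named, and a barrier is counted from the separated molecules. The calculation arrives at a 13.7 kcal/mol barrier in electronic energy above the separated molecules at ωB97M-V/def2-TZVP//B3LYP-D3(BJ)/def2-SVP in the gas phase. The blind forecast of 20.0 kcal/mol for the barrier in electronic energy above the separated molecules at ωB97M-V/def2-TZVP//B3LYP-D3(BJ)/def2-SVP in the gas phase came out 6.3 kcal/mol too high.

That is the bare electronic figure, and other kinds of energy can be quoted for the same saddle point. Zero-point energy is the vibrational energy that a molecule keeps even in its lowest state. Including it brings a 16.0 kcal/mol barrier in electronic energy with zero-point energy above the separated molecules at ωB97M-V/def2-TZVP//B3LYP-D3(BJ)/def2-SVP in the gas phase. Enthalpy comes next, with a 14.8 kcal/mol barrier in enthalpy above the separated molecules at ωB97M-V/def2-TZVP//B3LYP-D3(BJ)/def2-SVP in the gas phase. The step to free energy gives a 29.8 kcal/mol barrier in free energy (harmonic, 1 atm) above the separated molecules at ωB97M-V/def2-TZVP//B3LYP-D3(BJ)/def2-SVP in the gas phase. Treating the low modes separately gives a 29.5 kcal/mol barrier in free energy (low modes after Grimme, 1 atm) above the separated molecules at ωB97M-V/def2-TZVP//B3LYP-D3(BJ)/def2-SVP in the gas phase. A change of standard state brings a 27.9 kcal/mol barrier in free energy (harmonic, 1 M) above the separated molecules at ωB97M-V/def2-TZVP//B3LYP-D3(BJ)/def2-SVP in the gas phase, and with the low modes treated separately it brings a 27.6 kcal/mol barrier in free energy (low modes after Grimme, 1 M) above the separated molecules at ωB97M-V/def2-TZVP//B3LYP-D3(BJ)/def2-SVP in the gas phase.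

Now the same geometries under other methods. The barrier in electronic energy above the separated molecules in the gas phase, always with the saddle point and the minima on both sides as optimised at B3LYP-D3(BJ)/def2-SVP, comes to 9.7 kcal/mol at B3LYP-D3(BJ)/def2-SVP, 13.0 kcal/mol at B3LYP-D3(BJ)/def2-TZVP, 6.3 kcal/mol at PBE0-D3(BJ)/def2-SVP, 12.6 kcal/mol at ωB97X-D/def2-SVP and 13.7 kcal/mol at ωB97M-V/def2-TZVP. For the basis set, set against B3LYP-D3(BJ)/def2-SVP, B3LYP-D3(BJ)/def2-TZVP//B3LYP-D3(BJ)/def2-SVP raises the barrier, counted from the separated molecules, by 3.3 kcal/mol, both in electronic energy in the gas phase. For the functional, set against B3LYP-D3(BJ)/def2-SVP, ωB97X-D/def2-SVP//B3LYP-D3(BJ)/def2-SVP raises the barrier, counted from the separated molecules, by 2.9 kcal/mol, both in electronic energy in the gas phase, and set against B3LYP-D3(BJ)/def2-SVP, PBE0-D3(BJ)/def2-SVP//B3LYP-D3(BJ)/def2-SVP lowers the barrier, counted from the separated molecules, by 3.4 kcal/mol, both in electronic energy in the gas phase.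

Two solvents and two continuum models come last. Going from the gas phase to a conductor-like polarizable continuum model of acetonitrile at B3LYP-D3(BJ)/def2-SVP, in electronic energy, lowers the barrier, counted from the separated molecules, by 1.1 kcal/mol, and going from the gas phase to the SMD (solvation model based on density) continuum model of acetonitrile at B3LYP-D3(BJ)/def2-SVP, in electronic energy, moves the barrier, counted from the separated molecules, by 0.5 kcal/mol, which counts as about the same. For the second solvent, going from the gas phase to a conductor-like polarizable continuum model of toluene at B3LYP-D3(BJ)/def2-SVP, in electronic energy, moves the barrier, counted from the separated molecules, by 0.5 kcal/mol, which counts as about the same, and going from the gas phase to the SMD (solvation model based on density) continuum model of toluene at B3LYP-D3(BJ)/def2-SVP, in electronic energy, raises the barrier, counted from the separated molecules, by 2.2 kcal/mol.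

Where does the step lead? The path shows a reaction energy of -21.6 kcal/mol in electronic energy between the minima at the two ends of the path at ωB97M-V/def2-TZVP//B3LYP-D3(BJ)/def2-SVP in the gas phase. It also shows a reaction energy of -16.6 kcal/mol in electronic energy between the minima at the two ends of the path at B3LYP-D3(BJ)/def2-SVP in the gas phase. The two sides show a reaction energy of -25.9 kcal/mol in electronic energy between the separate, relaxed molecules of the two sides at ωB97M-V/def2-TZVP//B3LYP-D3(BJ)/def2-SVP in the gas phase. The blind forecast of -27.0 kcal/mol for the reaction energy in electronic energy between the separate, relaxed molecules of the two sides at ωB97M-V/def2-TZVP//B3LYP-D3(BJ)/def2-SVP in the gas phase came out 1.1 kcal/mol too low, which counts as a hit.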